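I start with what is drawn. The reactant is `C=[C:8]=[N:6][C:4](C)=[C:2]=C`. N6 sits in the middle of the chain. On one side it is doubly bonded to C8, and C8 carries a terminal methylene group through a second double bond. On the other side N6 is singly bonded to C4. C4 bears a methyl group and is doubly bonded to C2, and C2 also carries a terminal methylene group. C8 and C2 are each the middle carbon of a pair of cumulated double bonds.

Now the product, `C=[C:8]1[C:2](=C)[C:4](C)=[N:6]1`. One new bond is drawn: C8-C2 forms. That closes a ring of four atoms, C8, C2, C4 and N6. C4-C2 drops to a single bond. C4-N6 rises to a double bond. N6-C8 drops to a single bond. Both methylene groups stay as double bonds outside the ring, and the methyl group stays on C4.

What would one expect from this alone? The forecaster reasoned that the orbitals on the two middle carbons would be ready to overlap once the two ends rotate toward each other, and it reasoned that no hydrogen would need to move aside. The forecaster thought this should make the closure easier than that of an ordinary diene. Against that, it reasoned that the small ring and a partial loss of conjugation through nitrogen would cost energy. Weighing the two, the forecaster expected a barrier of middling height. It reasoned that cumulated double bonds would be high in energy, so that the closure should release energy and the transition state should lie about midway. The forecaster argued that only one bond forms, so that twist and bond formation should go through one saddle point with no plateau.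

I need conventions before I walk the path. For energies, what follows is electronic energy at B3LYP-D3(BJ)/def2-SVP in the gas phase wherever nothing else is named, with each barrier counted from the minimum at the reactant end of the path. For the bonding, bond orders are Wiberg bond orders in the IAO basis and charges are IAO charges.

I watch the gap between the two middle carbons, and I go straight to the top of the profile. The calculation gives this: 39% into the stretch of the path in which the bonds change, the electronic energy at B3LYP-D3(BJ)/def2-SVP in the gas phase stands at 29.5 kcal/mol above the minimum at the reactant end of the path; C8-C2 is 2.07 Å long (bond order 0.44). As for location, the transition state lies at 39% of the stretch of the path in which the bonds change. On the position: the blind forecast that the transition state would be central holds: judged by how far the bond changes have come, the transition state is central.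

How high is the climb? The calculation gives a barrier of 29.5 kcal/mol in electronic energy above the minimum at the reactant end of the path at B3LYP-D3(BJ)/def2-SVP in the gas phase. On the same geometries it gives a barrier of 29.3 kcal/mol in electronic energy above the minimum at the reactant end of the path at ωB97M-V/def2-TZVP//B3LYP-D3(BJ)/def2-SVP in the gas phase. On the height: the blind forecast of 27.0 kcal/mol for the barrier in electronic energy above the minimum at the reactant end of the path at B3LYP-D3(BJ)/def2-SVP in the gas phase lies 2.5 kcal/mol under the calculated value.

Next I look at the ring once it is closed, at the end of the stretch. There, 100% into the stretch of the path in which the bonds change, the electronic energy at B3LYP-D3(BJ)/def2-SVP in the gas phase stands at -3.6 kcal/mol above the minimum at the reactant end of the path; C8-C2 is 1.60 Å long (bond order 0.96).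

One question is left: how does the path run between these points? On the shape of the path: the blind forecast that the path would run in one stage holds: along the path the bonds change in one stage.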